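`CO[C:3]1=[C:8](c2ncco2)[CH2:7][N:5]=[N:4][CH2:6]1>>CO[C:3]([C:8](c1ncco1)=[CH2:7])=[CH2:6].[N:5]#[N:4]`

`CO[C:3]1=[C:8](c2ccccn2)[CH2:7][N:5]=[N:4][CH2:6]1>>CO[C:3]([C:8](c1ccccn1)=[CH2:7])=[CH2:6].[N:5]#[N:4]`

Taken from left to right as drawn, the one reaction is a retro-Diels-Alder loss of dinitrogen from a 3,6-dihydropyridazine to a diene and so is the other.

Both members start from the same ring of six atoms, in the order C3, C8, C7, N5, N4, C6, with a methoxy group on C3, a carbon-carbon double bond between C8 and C3, and a nitrogen-nitrogen double bond between N4 and N5. On the left-hand side of each reaction stands that one ring compound; on the right-hand side stand two molecules, an open-chain diene and dinitrogen. Two bonds break, C7-N5 and C6-N4, and the ring is gone. C7-C8 rises to a double bond, C3-C6 rises to a double bond, and C8-C3 drops to a single bond, which leaves C7 and C6 as the methylene ends of the diene. N4-N5 rises to a triple bond. The one group that is changed stands directly on C8, an atom whose bonds change, on both sides of each reaction: a ring carbon next to C7 on the left, an inner carbon of the diene on the right. In the oxazol-2-yl member it is a five-membered ring with one oxygen and one nitrogen, joined through the carbon between those two atoms. In the 2-pyridyl member it is a six-membered ring with one nitrogen, joined through the carbon next to that nitrogen.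

Which member has the lower, that is the more negative, reaction energy is said only for differences above 1.0 kcal/mol; the reaction energies compared come from the single level B3LYP-D3(BJ)/def2-SVP, for the gas phase; the structures of reactants and products were optimised once, at B3LYP-D3(BJ)/def2-SVP, and their harmonic frequencies come from that level too; for both members the reaction energy is taken between the separate, relaxed molecules of the two sides, right-hand side less left-hand side; free energy is meant at 298.15 K, with each molecule as an ideal gas at 1 atm; two product molecules have more free motion than the one reactant had, and only the free energy counts that gain of entropy. For the reaction energy in electronic energy the calculation returns -32.0 kcal/mol for the oxazol-2-yl member and -30.1 kcal/mol for the 2-pyridyl member; the difference comes to 1.9 kcal/mol, and the lower value belongs to the oxazol-2-yl member. Taken in free energy, the reaction energy is -47.0 kcal/mol in the oxazol-2-yl member's case and -44.3 kcal/mol in the 2-pyridyl member's; the difference comes to 2.7 kcal/mol, and the lower value belongs to the oxazol-2-yl member. The 2-pyridyl member's reaction energy less the oxazol-2-yl member's equals the energy of an exchange on paper, in which the 2-pyridyl member's reaction runs forwards and the oxazol-2-yl member's backwards. As the kind of energy changes, the oxazol-2-yl member's reaction energy shifts by -15.0 kcal/mol, the 2-pyridyl member's by -14.2 kcal/mol; that takes the difference from +1.9 kcal/mol to +2.7 kcal/mol: a change of 0.8 kcal/mol. From 253 reactions of this class 315 pairs were formed and counted: by size, reaction energies shift by 14.8 kcal/mol in the median and differences change by 0.4 kcal/mol; eight in ten differences change by no more than 0.8 kcal/mol; for the 240 pairs that can be ranked in electronic energy, the ranking in free energy is the same in 216, reversed in none and too close to call in 24; that count includes this pair. Looking ahead to the next pair of this class, the difference in electronic energy is kept as the estimate in free energy, with 0.8 kcal/mol either way covering eight cases out of ten; the ranking is kept in 216 of 240 ranked pairs; the 0.4 kcal/mol of a difference compares with 14.8 kcal/mol for a reaction energy on its own: at least double; the counts compare one setting with the other and give no verdict on the harmonic treatment. For this pair the rule is off by 0.8 kcal/mol, a miss within the 0.8 kcal/mol that covers eight pairs in ten; and the oxazol-2-yl member keeps the lower reaction energy from electronic energy to free energy.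

How often such an estimate holds was counted on some computed cases of the class; for further cases it may hold less often.

On the same geometries the more reliable ωB97M-V/def2-TZVP gives electronic reaction energies of -38.1 kcal/mol for the oxazol-2-yl member and -38.1 kcal/mol for the 2-pyridyl member. By those values the two reaction energies are too close to rank. In free energy, by the same corrections as above, they become -53.1 kcal/mol for the oxazol-2-yl member and -52.3 kcal/mol for the 2-pyridyl member, so there the two reaction energies are too close to rank.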